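One group separates the two reactions: `[O:1]=[C:3]=[CH:9][C:8](=[O:5])Br` carries a bromine atom on C8, and `C[Si](C)(C)C(=O)C=C=O` carries a trimethylsilyl group on that same carbon. Everything else in the pair stays as it is, and the partner in both is `C[CH:10]=[O:6]`. Each reaction ends in a ring of six atoms, `C[C@@H]1OC(=O)C=C(Br)O1` for the bromo member and `C[C@H]1OC(=O)C=C([Si](C)(C)C)O1` for the trimethylsilyl member.

Where does the group sit relative to the reacting atoms? Two bonds form, O5-C10 and C3-O6. C8 takes part in neither of them, yet it stands beside O5, and its own bonds change: C8-C9 rises to a double bond, and O5-C8 drops to a single bond (as do C3-C9 and O6-C10 elsewhere in the ring). The group therefore sits on a carbon inside the new ring, one atom from a bond-forming oxygen.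

A careful reader wants four things settled. What does the exchange do to the barrier? How far have the new bonds come at the transition state? How evenly do they change? Where does the charge sit?

The barrier comes before anything else, and its terms have to be fixed with it: the level is ωB97M-V/def2-TZVP//B3LYP-D3(BJ)/def2-SVP in the gas phase and the energies are given in electronic energy, unless something else is named; a barrier is counted from the separated molecules. Going from the trimethylsilyl member to the bromo member raises the barrier in electronic energy above the separated molecules at ωB97M-V/def2-TZVP//B3LYP-D3(BJ)/def2-SVP in the gas phase by 1.7 kcal/mol, from 1.4 kcal/mol to 3.1 kcal/mol. How much of this hangs on the method? For the geometry's own level, the barrier in electronic energy above the separated molecules at B3LYP-D3(BJ)/def2-SVP in the gas phase for the trimethylsilyl member, -3.8 kcal/mol, is lower than that for the bromo member, -1.4 kcal/mol.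

Now the transition states, and the terms for reading them: the charges are IAO charges and the bond orders are of Wiberg's kind, in the IAO basis, at B3LYP-D3(BJ)/def2-SVP. Where on the path do they stand? In the calculation, the transition state is early in both members.

The group stands beside O5, and the bond to question now is O5-C10, alongside its partner C3-O6. How much of the change has been made? Here the mean share of their change in bond order that the two forming bonds have made at the transition state of the trimethylsilyl member, 14%, is smaller than that at the transition state of the bromo member, 28%. Are the two new bonds level in the bromo member? In its optimised structure, C3-O6 is further along than O5-C10 at the transition state of the bromo member. And how evenly do the bonds change across the pair? The computed result is that the synchronicity at the transition state of the bromo member, 0.55, is smaller than that at the transition state of the trimethylsilyl member, 0.85.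

Where does each step end? The reaction energy in electronic energy between the separate, relaxed molecules of the two sides at ωB97M-V/def2-TZVP//B3LYP-D3(BJ)/def2-SVP in the gas phase for the trimethylsilyl member, -37.1 kcal/mol, is lower than that for the bromo member, -22.8 kcal/mol.

What of the atoms that meet in the new bonds? At the carbon end, the two members are about the same in the charge on C3 and the charge on C10, all at the transition state. At O5, the oxygen beside C8, the charge on O5 at the transition state of the trimethylsilyl member, -0.45 e, is more negative than that at the transition state of the bromo member, -0.40 e. At O6, the oxygen of `C[CH:10]=[O:6]`, the charge on O6 at the transition state of the trimethylsilyl member, -0.41 e, is more negative than that at the transition state of the bromo member, -0.32 e.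

Does the charge on O6 go along with the barrier here?

In this pair the lower barrier in electronic energy above the separated molecules at ωB97M-V/def2-TZVP//B3LYP-D3(BJ)/def2-SVP in the gas phase goes with the more negative charge on O6 at the transition state.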